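How high is the barrier of the step `FC(F)(F)[C:3]([CH:8]=[CH2:1])=[CH2:2].C/[N:7]=[CH:4]/c1ccncc1>>C[N:7]1[CH2:2][C:3](C(F)(F)F)=[CH:8][CH2:1][C@@H:4]1c1ccncc1`, how long are its two forming bonds at the transition state, and how far along the path does that transition state stand?

The forecaster reasoned that the trifluoromethyl group would drain the diene and that the pyridyl ring would drain the imine. The step drawn here, read from left to right, is a hetero-Diels-Alder reaction of a diene with a heterodienophile. Partner A is `[CH2:1]=[CH:8][C:3](=[CH2:2])C(F)(F)F`, which bears C1, C2, C3 and C8, and partner B is `C/[N:7]=[CH:4]/c1ccncc1`, which bears C4 and N7. Two new bonds, C1-C4 and C2-N7, close a ring of six atoms in the product. The trifluoromethyl group stands on C3 and the pyridyl ring on C4. C8-C3 rises to a double bond, and C1-C8, C3-C2 and C4-N7 each drops to a single bond.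

The forecaster thought that neither normal nor inverse electron demand would be strongly favoured with both partners drained this way. It concluded that this mismatched uncatalysed cycloaddition should carry a barrier above that of a carbon-only cycloaddition of similar substitution. The forecaster argued that the nitrogen lone pair should make N7 the nucleophilic end of the imine and that C2 should be the electrophilic end of the diene. That polarization should favour advance of C2-N7. Against this the forecaster expected the imine carbon C4 to draw C1, since the pyridyl ring should make C4 electrophilic. It reasoned that the two pulls would nearly cancel. The forecaster expected both bonds to come out close in length at the transition state, with C2-N7 slightly shorter than C1-C4. It concluded that with both bonds at that stage the transition state would be central between reactants and product.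

In the calculation the transition state has C1-C4 measuring 2.81 Å at the transition state. The forecast of 2.28 Å for C1-C4 came out 0.53 Å too short. At the nitrogen end the same structure has C2-N7 measuring 1.84 Å. The forecast of 2.22 Å for C2-N7 came out 0.38 Å too long. As a yardstick, the ring of the product has C1-C4 measuring 1.55 Å at the product end of the path and C2-N7 measuring 1.47 Å.

How far have the bonds come? The charges are IAO charges and the bond orders are of Wiberg's kind, in the IAO basis, at B3LYP-D3(BJ)/def2-SVP. The two forming bonds carry a bond order of 0.14 for C1-C4 at the transition state and a bond order of 0.54 for C2-N7. On average the two forming bonds stand at 34% of their change in bond order. The blind forecast that the transition state would be central does not hold: the transition state is early. At the transition state, C2-N7 is further along than C1-C4, and the path has a single stage. Inside partner A the transition state shows a bond order of 1.25 for C8-C3 at the transition state, a bond order of 1.69 for C1-C8 and a bond order of 1.33 for C3-C2. Partner B shows a bond order of 1.57 for C4-N7.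

Now the energies. The setting, unless another is named: electronic energy, ωB97M-V/def2-TZVP//B3LYP-D3(BJ)/def2-SVP, the gas phase, with a barrier measured from the separated molecules. What does it take to reach the transition state? The 16.7 kcal/mol of electronic energy to distort partner A, the 4.9 kcal/mol of electronic energy to distort partner B and the electronic interaction energy of -11.5 kcal/mol between them add up to the barrier of 10.1 kcal/mol in electronic energy above the separated molecules at B3LYP-D3(BJ)/def2-SVP in the gas phase. Over the whole step the calculation gives a -34.7 kcal/mol reaction energy at ωB97M-V/def2-TZVP//B3LYP-D3(BJ)/def2-SVP in the gas phase, in electronic energy, between the separate, relaxed molecules of the two sides. For the height of the barrier, keeping the structures of the saddle point and of the minima on both sides as B3LYP-D3(BJ)/def2-SVP gave them, the barrier in electronic energy above the separated molecules in the gas phase is 10.1 kcal/mol at B3LYP-D3(BJ)/def2-SVP, 10.6 kcal/mol at B3LYP-D3(BJ)/6-31G(d), 13.4 kcal/mol at M06-2X/6-31G(d), 16.0 kcal/mol at M06-2X/def2-TZVP and 17.3 kcal/mol at ωB97M-V/def2-TZVP. The blind forecast of 27.5 kcal/mol for the barrier in electronic energy above the separated molecules at ωB97M-V/def2-TZVP//B3LYP-D3(BJ)/def2-SVP in the gas phase came out 10.2 kcal/mol too high.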